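Question: for the ring expansion `C=C1[N:1](C)[C:6]1(N)[CH:3]=[C:8]=[O:2]>>C=C1[N:1](C)[C:8](=[O:2])[CH:3]=[C:6]1N`, how high is the barrier, and how does the number move when the level of theory is changed on the same set of optimised geometries?

Answer: at the saddle point the reacting atoms N1, C6, C3 and C8 form a ring of four atoms. In the reactant `C=C1[N:1](C)[C:6]1(N)[CH:3]=[C:8]=[O:2]`, N1 and C6 are two members of a three-membered ring whose third member is the carbon that carries the methylene group. C6 also holds the amino group and the side chain that begins at C3. C3 is doubly bonded to C8, and C8 is doubly bonded to O2. N1 carries a methyl group. In the product `C=C1[N:1](C)[C:8](=[O:2])[CH:3]=[C:6]1N` the bond N1-C8 forms and the bond N1-C6 breaks. The bond C8-C3 drops to a single bond, and the bond C6-C3 rises to a double bond. N1 moves from one end of the three-carbon chain to the other end, so the three-membered ring opens and a five-membered ring closes, with O2 as a carbonyl oxygen next to N1.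

Two things are open. How high is the climb to this saddle point, and what energy separates the two minima? A convention comes before any energy: what follows is electronic energy at B3LYP-D3(BJ)/def2-SVP in the gas phase wherever nothing else is named, with each barrier counted from the minimum at the reactant end of the path. At the geometry's own level the calculation gives a 7.4 kcal/mol barrier in electronic energy above the minimum at the reactant end of the path at B3LYP-D3(BJ)/def2-SVP in the gas phase. For the whole step it gives a reaction energy of -72.8 kcal/mol in electronic energy between the minima at the two ends of the path at B3LYP-D3(BJ)/def2-SVP in the gas phase.

What does the same functional give once the dispersion term is left out? The calculation gives a 7.4 kcal/mol barrier in electronic energy above the minimum at the reactant end of the path at B3LYP/def2-SVP//B3LYP-D3(BJ)/def2-SVP in the gas phase. As for the shift, going from B3LYP-D3(BJ)/def2-SVP to B3LYP/def2-SVP//B3LYP-D3(BJ)/def2-SVP, in electronic energy in the gas phase, moves the barrier, counted from the minimum at the reactant end of the path, by 0.1 kcal/mol, which counts as about the same. Between the two minima the calculation gives a reaction energy of -71.7 kcal/mol in electronic energy between the minima at the two ends of the path at B3LYP/def2-SVP//B3LYP-D3(BJ)/def2-SVP in the gas phase.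

What does the other functional give with its own basis set? Here the calculation gives a 13.0 kcal/mol barrier in electronic energy above the minimum at the reactant end of the path at M06-2X/def2-TZVP//B3LYP-D3(BJ)/def2-SVP in the gas phase. Between the two minima it gives a reaction energy of -67.0 kcal/mol in electronic energy between the minima at the two ends of the path at M06-2X/def2-TZVP//B3LYP-D3(BJ)/def2-SVP in the gas phase. As for the shift of the barrier, going from B3LYP-D3(BJ)/def2-SVP to M06-2X/def2-TZVP//B3LYP-D3(BJ)/def2-SVP, in electronic energy in the gas phase, raises the barrier, counted from the minimum at the reactant end of the path, by 5.6 kcal/mol.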